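Bonds to make and break in `[CH:2]#[N+:9][CH2-:8].CC(=O)N(C)[C:1](C)=[CH2:6]>>CC(=O)N(C)[C@:1]1(C)[CH:2]=[N:9][CH2:8][CH2:6]1`: C2-C1 and C8-C6 form, C1-C6 drops to a single bond, and nothing is cut apart outright. The step drawn here, read from left to right, is a 1,3-dipolar cycloaddition of a nitrile ylide to an alkene.

Reading the left side as drawn. The ylide `[CH:2]#[N+:9][CH2-:8]` has three heavy atoms in a row. C2 is the terminal carbon, carrying one hydrogen and joined to N9 by a triple bond. N9 stands in the middle with the formal positive charge and bears no hydrogen. C8 is the other end, a methylene carbon with the formal negative charge, joined to N9 by a single bond. So the two ends of the ylide are C2 and C8, and each takes on a new partner in this step.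

The alkene `[CH2:6]=[C:1](C)N(C)C(C)=O` carries all the substituents. Its double bond runs between C1 and C6. C6 is a bare terminal methylene. C1 is the substituted end: it bears a methyl group and an amide nitrogen, and that nitrogen in turn carries a methyl group and an acetyl group. So C1 has no hydrogen, and C6 has two. The pairing as drawn joins the terminal carbon C2 to the substituted carbon C1, and the methylene C8 to the methylene C6.

The product holds a five-membered ring, closed by C2-C1 and C8-C6, with N9 as its one nitrogen. C1 is now a stereocentre, drawn in one configuration, bearing the methyl group, the amide nitrogen, C2 and C6. C2 keeps its hydrogen and has a double bond to N9. The formal charges are gone.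

Electronic energies in the gas phase, barriers from the separated molecules; both levels on geometries from B3LYP-D3(BJ)/def2-SVP. At M06-2X/def2-TZVP this step's barrier is 10.9 kcal/mol, at ωB97M-V/def2-TZVP 10.6 kcal/mol: a move by -0.3 kcal/mol. The 104 steps of its class computed alike show -0.2 kcal/mol in the median for that change, eight of ten between -0.5 kcal/mol and +0.1 kcal/mol: this step lies inside that span. Between M06-2X/def2-TZVP and ωB97M-V/def2-TZVP the class's median move is small, -0.2 kcal/mol: on a next step of this class computed alike it is the allowance that counts: 0.3 kcal/mol around the barrier at M06-2X/def2-TZVP with the median added, as in eight of ten or more of these steps. For this step the sum is 10.7 kcal/mol and the barrier at ωB97M-V/def2-TZVP 10.6 kcal/mol: 0.1 kcal/mol apart, within the allowance; without the median added the miss is 0.3 kcal/mol; this step is itself among the 104 steps counted.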